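Trust nothing yet, the drawing included, and read it atom by atom: `O=[C:8]=[C:1](F)F.FC(F)[C:6]#[C:5]C(F)(F)F>>O=[C:8]1[C:1](F)(F)[C:6](C(F)F)=[C:5]1C(F)(F)F`. On the left, C8 carries the oxygen and is double-bonded to C1, and C1 carries two fluorine atoms. Also on the left, C5 and C6 are joined by a triple bond; C5 bears a trifluoromethyl group, and C6 bears a difluoromethyl group, whose carbon still holds one hydrogen. As drawn, from left to right, this step is a [2+2] cycloaddition of a ketene with an alkyne to a cyclobutenone. Two bonds form, C1-C6 and C8-C5. So the carbon bearing the oxygen ends up joined to the carbon bearing the trifluoromethyl group, and the carbon bearing the two fluorine atoms ends up joined to the carbon bearing the difluoromethyl group. The product as drawn holds a four-membered ring, all of carbon, with the oxygen outside it as a carbonyl group. C1-C8 drops to a single bond. C5-C6 is drawn triple on the left and double on the right. The drawing leaves open when each of these changes happens and at what cost.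

Two conventions have to be fixed for what comes next. Unless something else is named, an energy here is an electronic energy at B3LYP-D3(BJ)/def2-SVP in the gas phase and a barrier is counted from the complex of the two partners. Charges are IAO charges and bond orders are Wiberg bond orders in the IAO basis.

Where on the path does the transition state lie? The transition state lies at 13% of the stretch of the path in which the bonds change. What do C1-C6 and C8-C5 measure there? Once 13% of the stretch of the path in which the bonds change lies behind, the electronic energy at B3LYP-D3(BJ)/def2-SVP in the gas phase has come to 12.6 kcal/mol above the complex of the two partners; C1-C6 measures 2.83 Å (bond order 0.10), C8-C5 measures 1.98 Å (0.32). How tall, in plain terms, is the barrier? The calculation gives a barrier that comes to 12.6 kcal/mol above the complex of the two partners, in electronic energy at B3LYP-D3(BJ)/def2-SVP in the gas phase. A second level of theory returns a barrier that comes to 16.5 kcal/mol above the complex of the two partners, in electronic energy at ωB97M-V/def2-TZVP//B3LYP-D3(BJ)/def2-SVP in the gas phase.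

How much of the change in bond order has been made at the transition state? The two forming bonds have made 22% of their change in bond order at the transition state, on average: by that measure (under 40% early, over 60% late) it is early; where it lies on the way, in per cent of the stretch, is another measure. Which of the two new bonds has come further at that point? At the transition state, C8-C5 is further along than C1-C6. Do C8-C5 and C1-C6 change together, or one after the other? Along the path C1-C6 lags behind C8-C5. At what place in the stretch is each of them half changed? C8-C5 is half changed at 17% of the stretch of the path in which the bonds change, and C1-C6 is half changed at 64% of that stretch. The path runs in two stages through a single transition state, with no minimum between them.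

What do C1-C6 and C8-C5 measure near the close of the stretch? Once 99% of the stretch of the path in which the bonds change lies behind, the electronic energy at B3LYP-D3(BJ)/def2-SVP in the gas phase has come to 34.5 kcal/mol below the complex of the two partners; C1-C6 measures 1.64 Å (bond order 0.88), C8-C5 measures 1.50 Å (0.95). At 99% of that stretch the path is not yet at its end: the energy there lies 33.7 kcal/mol above the minimum at the product end of the path. The step as a whole has a reaction energy that comes to -68.2 kcal/mol between the minima at the two ends of the path, in electronic energy at B3LYP-D3(BJ)/def2-SVP in the gas phase.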